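Which groups sit on the reacting atoms of `CCC/[C:5](C)=[S+:3]/[O-:2].FC(F)[C:1]#[CH:6]>>CCC[C@:5]1(C)[S:3][O:2][CH:6]=[C:1]1C(F)F`? In the sulfine, C5 carries a methyl group and a propyl group and is double-bonded to S3, and S3 carries O2. S3 bears a formal positive charge and O2 a formal negative charge. The other molecule is a terminal alkyne: C6 carries one hydrogen, and C1 carries a difluoromethyl group, whose carbon bears two fluorines and one hydrogen.

As drawn, from left to right, this step is a 1,3-dipolar cycloaddition of a sulfine (a thiocarbonyl oxide) to an alkyne. This sulfine has two forms, and this step starts from the one with the larger group on carbon across from the oxygen; its barrier and reaction energy count from that form alone.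

Which bonds change? Two bonds form in the same step: C5-C1 links the sulfine carbon to the alkyne carbon that bears the difluoromethyl group, and O2-C6 links the oxygen to the terminal alkyne carbon. C5-S3 drops to a single bond. C1-C6 drops to a double bond.

What does the product look like as drawn? A five-membered ring closes through C5, S3, O2, C6 and C1. S3 and O2 carry no formal charge in it. C5 is a stereocentre, bearing the methyl group, the propyl group, S3 and C1, and it is drawn as one configuration.

A barrier is counted from the separated molecules; every structure stays as optimised in the gas phase; a solvent model changes the energy alone; all barriers rest on electronic energies from B3LYP-D3(BJ)/def2-SVP. This step's barrier stands at 10.6 kcal/mol in the gas phase and at 12.8 kcal/mol in a conductor-like polarizable continuum model of toluene, and the shift is +2.2 kcal/mol. Looking at all 695 counted steps of this class, this change of medium moves the barrier by +1.7 kcal/mol in the median; +0.9 kcal/mol to +2.3 kcal/mol covers eight of ten steps; this step is one of the counted; it lies within that span. Should a further step of the class come up, add 1.7 kcal/mol to its barrier in the gas phase to estimate the one in the conductor-like model of toluene; the margin that goes with the estimate is 0.8 kcal/mol (so far does the span reach from its median); such a margin leaves the continuum model's own error aside. Taking this step as the case, 10.6 kcal/mol plus 1.7 kcal/mol is 12.3 kcal/mol, while the conductor-like model of toluene gives 12.8 kcal/mol; the two lie 0.5 kcal/mol apart, inside the margin; the barrier in the gas phase, left as it is, lies 2.2 kcal/mol from the value computed in the conductor-like model of toluene. A basis as small as def2-SVP describes oxidised sulfur poorly. With the geometries unchanged, a better level, ωB97M-V/def2-TZVP, gives this step a gas-phase barrier of 21.5 kcal/mol.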